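I read a result like this with the drawing beside me, so start with the ring in which the bonds change. The starting material is `CCC(=O)[C:5]1=[C:3](C)[CH2:4][S@:6](=O)[O:8][CH2:7]1`, and its ring has six atoms: C5, C3, C4, S6, O8 and C7. Going round it, C3-C5 is the double bond, C4 is a methylene between C3 and the sulfur S6, O8 links S6 to the methylene C7, and C7 closes back onto C5. S6 carries a second oxygen outside the ring and is a stereocentre as drawn. C3 carries a methyl group, and C5 carries the ketone side chain with its ethyl end. Both groups stay where they are in the drawing of the right-hand side.

The whole change as drawn is `CCC(=O)[C:5]1=[C:3](C)[CH2:4][S@:6](=O)[O:8][CH2:7]1>>CCC(=O)[C:5]([C:3](C)=[CH2:4])=[CH2:7].O=[S:6]=[O:8]`. As drawn, from left to right, this step is a retro-hetero-Diels-Alder loss of sulfur dioxide from a sultine to a diene.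

Reading the two sides against each other, C4-S6 breaks and C7-O8 breaks. The ring is gone on the right: its four carbons stand in one open chain, and S6 leaves with O8 and its other oxygen. C3-C5 drops to a single bond, C4-C3 rises to a double bond, C5-C7 rises to a double bond, and O8-S6 rises to a double bond. A chemist wants two things from the calculation here: the height of the climb and the timing of the two breaking bonds.

By bond order is meant the Wiberg bond order in the IAO basis, by charge the IAO charge. The setting, unless another is named: electronic energy, B3LYP-D3(BJ)/def2-SVP, the gas phase, with a barrier measured from the minimum at the reactant end of the path. The path computed for this step runs through the exo saddle point, though the endo one is lower in energy.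

Look at C4-S6 and C7-O8 on the climb: once 23% of the stretch of the path in which the bonds change lies behind, the electronic energy at B3LYP-D3(BJ)/def2-SVP in the gas phase has come to 13.0 kcal/mol above the minimum at the reactant end of the path; C4-S6 measures 2.22 Å (bond order 0.56), C7-O8 measures 1.70 Å (0.70). Where does the transition state lie? The transition state is reached at 40% of the stretch of the path in which the bonds change. How high is it? The calculation gives a barrier that comes to 18.0 kcal/mol in electronic energy above the minimum at the reactant end of the path at B3LYP-D3(BJ)/def2-SVP in the gas phase. Beside it stands a barrier that comes to 23.3 kcal/mol in electronic energy above the minimum at the reactant end of the path at ωB97M-V/def2-TZVP//B3LYP-D3(BJ)/def2-SVP in the gas phase. How far have the two breaking bonds come at that point? At the transition state the two breaking bonds stand, on average, at 56% of their change in bond order; under 40% counts as early and over 60% as late, so it is central; the per cent of the stretch measures something else, the place on the way.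

Do C4-S6 and C7-O8 change together or one after the other? Along the path C7-O8 and C4-S6 change together. At which place on the way does each of the two reach its midpoint? C4-S6 is half changed at 37% of the stretch of the path in which the bonds change, and C7-O8 is half changed at 36% of that stretch. The path has a single stage.

Take C4-S6 and C7-O8 again: once 99% of the stretch of the path in which the bonds change lies behind, the electronic energy at B3LYP-D3(BJ)/def2-SVP in the gas phase has come to 10.2 kcal/mol above the minimum at the reactant end of the path; C4-S6 measures 2.81 Å (bond order 0.10), C7-O8 measures 2.71 Å (0.04). The point at 99% of that stretch is not the path's end: its energy stands 3.0 kcal/mol above the minimum at the product end of the path. The step has a reaction energy that comes to 7.2 kcal/mol in electronic energy between the minima at the two ends of the path at B3LYP-D3(BJ)/def2-SVP in the gas phase.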